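Read off the drawing `C[C:8]#[CH:6].Clc1cccc([S:9][OH:4])c1>>C/[CH:8]=[CH:6]/[S@:9](c1cccc(Cl)c1)=[O:4]`, a methyl group sits on C8 of the alkyne and one hydrogen sits on C6. The first molecule is propyne, a terminal alkyne in which a triple bond joins C8 and C6. The second molecule is an arenesulfenic acid. Its sulfur atom S9 carries the oxygen O4, which bears H4, and S9 is also bound to a benzene ring. That ring has a chlorine atom meta to S9, and one ring carbon bearing hydrogen stands between the carbon bound to S9 and the carbon bound to chlorine. Five atoms take part in the bond changes: H4, O4, S9, C6 and C8. The two molecules meet across the triple bond: the O4-H4 bond breaks, H4 passes to the methyl-bearing carbon, where the C8-H4 bond forms, and sulfur attaches to the terminal carbon, where the C6-S9 bond forms. The product is a vinyl sulfoxide. A double bond now joins C8 and C6, with C8 bearing the former H4 and C6 bearing S9, the methyl group and S9 being drawn trans across it. S9 is now double-bonded to O4 and is drawn as a stereocentre.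

30 reactions that we have computed ourselves make up a card (a summary in numbers, counted over reactions of one class) of this reaction's class: each is, as drawn, a syn addition of a sulfenic acid to an alkyne over five centres, giving the vinyl sulfoxide; all of them pair a terminal alkyne with methanesulfenic acid or another sulfenic acid; where a reaction has more than one path, the card counts the one that forms the new stereogenic double bond in the (E) form; each holds 6 to 12 non-hydrogen atoms in all. A barrier counts from the separated molecules; all energies are electronic, at ωB97M-V/def2-TZVP//B3LYP-D3(BJ)/def2-SVP in the gas phase. On the card the middle eight tenths of the barriers run from 10.9 kcal/mol to 16.9 kcal/mol, around a median of 14.8 kcal/mol. For a member left out, the estimate by the others' median lies 1.7 kcal/mol from its calculated barrier on the mean; it comes within two kcal/mol for 60% of the members. For this reaction, left out of the count, the card says 14.7 kcal/mol. This reaction's barrier from the calculation itself is 17.1 kcal/mol. That lies over the upper end of the span of the card's middle eight tenths. The estimate stands 2.4 kcal/mol too low, which is larger than the 1.7 kcal/mol that the card errs by on the mean. At the saddle point, eight of ten of the card's reactions show C8-H4 at 1.43 Å to 1.56 Å; estimate 1.46 Å, calculation 1.41 Å; eight of ten of the card's reactions show C6-S9 at 2.31 Å to 2.37 Å; estimate 2.33 Å, calculation 2.37 Å; eight of ten of the card's reactions show O4-H4 at 1.10 Å to 1.17 Å; estimate 1.16 Å, calculation 1.20 Å.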